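Which bonds have to be made and which have to be broken, label by label, in `O=[C:2]=[CH:6]Cl.CC[C:4](C)=[C:5]=O>>CC[C@:4]1(C)[C:2](=O)[C@H:6](Cl)[C:5]1=O`?

The step drawn here, read from left to right, is a [2+2] cycloaddition of two ketenes to a cyclobutane-1,3-dione.

What is each molecule? The first, `O=[C:2]=[CH:6]Cl`, has C2 as its carbonyl carbon, double-bonded to oxygen on one side and to C6 on the other. C6 is the end carbon of this ketene, and it bears one chlorine and one hydrogen. The second, `CC[C:4](C)=[C:5]=O`, has C5 as its carbonyl carbon, double-bonded to oxygen and to C4. C4 is the end carbon of this ketene, and it bears an ethyl group and a methyl group and has no hydrogen.

Which atoms are joined? C6-C5 forms between the chlorine-bearing carbon of the first molecule and the carbonyl carbon of the second. C2-C4 forms between the carbonyl carbon of the first molecule and the carbon of the second that bears the ethyl and methyl groups. Each new bond thus links a carbonyl carbon of one molecule to the end carbon of the other.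

What happens to the double bonds between the carbons? C6-C2 drops to a single bond, and C4-C5 drops to a single bond. The two bonds from carbon to oxygen stay double as drawn, and no bond breaks outright.

What is new in the product? A four-membered ring of carbon atoms runs C4, C2, C6, C5 and back to C4. C2 and C5 are now ring ketone carbons, with C6 between them on one side and C4 on the other. C6 bears chlorine and hydrogen, C4 bears ethyl and methyl, and the drawing gives a defined configuration at both.

B3LYP-D3(BJ)/def2-SVP for energies, geometries and harmonic frequencies alike, ideal gases at 298.15 K and 1 atm each; in this class two molecules meet at the saddle point, and barriers count from the separated molecules. Added here are the changes in zero-point energy and thermal enthalpy and the entropy term, which is minus the temperature times the change in entropy. 16.8 kcal/mol in electronic energy, 29.7 kcal/mol in free energy: a correction of +12.9 kcal/mol. The entropy term alone comes to +12.6 kcal/mol: at the saddle point two molecules move as one unit, and free motion has turned into vibration. 99 reactions counted for the class: a median correction of +13.8 kcal/mol, four in five between +12.9 kcal/mol and +14.7 kcal/mol; here it lies at the lower end of that range. For a further reaction of the class: its electronic barrier plus 13.8 kcal/mol, margin 0.9 kcal/mol: enough in at least four of five counted reactions. Here: 30.6 kcal/mol by the sum, 29.7 kcal/mol by the calculation: 0.9 kcal/mol apart, inside the margin.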